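The drawing `COC(=O)/C=C/c1cc[cH:8][c:5]([N:4]([CH2:2]c2ccc(-c3ccc(C)cc3)cc2)[C:3](=[O:6])[CH:7](C)[CH3:1])c1`, case A, starts at a methyl ester, whose carbonyl carbon leads along an alkene to a benzene ring. On that ring the alkene sits apart from C5 by one ring carbon, C8 is a neighbour of C5, and C5 is bonded to N4. N4 also carries C2, a methylene bound to a biphenyl unit with a methyl group at its far end, and C3, a carbonyl carbon bearing O6 and the isopropyl carbon C7, of which C1 is a methyl group. The drawing `Fc1cc(F)c2c(c1)s[c:14]([N:11]([C:13](=[O:9])[c:12]1cccs1)[CH2:15]CCn1ccnc1)[n:10]2`, case B, starts at a benzothiazole with fluorine atoms on its benzene ring. C14 lies in the thiazole ring between sulfur and N10 and is bonded to N11. N11 also carries C15, the head of a methylene chain ending at a ring nitrogen of an imidazole, and C13, a carbonyl carbon bearing O9 and the thiophene carbon C12. The step, each time, is a rotation about the carbon-nitrogen bond in an N-aryl amide. Both nitrogen atoms hold a carbonyl carbon, a methylene carbon and an aromatic ring carbon. The acyl partner differs, an isopropyl group at C3 against a thiophene ring at C13, and the ring carbon on nitrogen differs too, benzene carbon C5 against thiazole carbon C14. Both energies and geometries are those of the neural network potential OrbMol v2. Case A is followed first, with O6 as the reference atom. The side of O6 of case A is held by C2 in the starting form and by C5 in the final form. The torsion O6-C3-N4-C2 of case A goes from about -5° in the starting form to 73° at the top of the barrier and to about -175° in the final form. The torsion O6-C3-N4-C5 of case A is about -165° in the starting form, -60° at the top of the barrier and about -5° in the final form. At the top of the barrier C2 and C5 of case A straddle the carbonyl plane and lean toward O6. At the top of the barrier C3-N4 of case A comes to 1.45 Å; it is 1.38 Å in the starting form and 1.37 Å in the final form. The total of the bond angles around N4 of case A reads about 340° at the top of the barrier, against 357° in the starting form and 360° in the final form. In the starting form C3-O6 of case A is 1.22 Å, at the top of the barrier 1.20 Å, in the final form 1.22 Å. A turn about C3-C7 of case A comes with the motion: the torsion angle N4-C3-C7-C1 of case A moves from about 130° through 59° at the top of the barrier to about -65°. At the top of the barrier the departure from flat about C5-N4 of case A comes to about 85°; it is about 90° in the starting form and about 90° in the final form. Barriers count from the starting minimum, in gas-phase electronic energy. The computation returns a 17.9 kcal/mol barrier for case A. Each barrier comes from one starting conformer only. The second minimum of case A sits 8.0 kcal/mol above the first, leaving a return barrier of case A of 9.9 kcal/mol. OrbMol v2 imitates ωB97M-V in def2-TZVPD. Case B follows, now with O9 as the reference atom. The side of O9 of case B is held by C14 in the starting form and by C15 in the final form. In the starting form the dihedral angle O9-C13-N11-C15 of case B is about 170°, at the top of the barrier 76°, in the final form about 20°. In the starting form the dihedral angle O9-C13-N11-C14 of case B is about -5°, at the top of the barrier -71°, in the final form about -160°. At the top of the barrier C14 and C15 of case B straddle the carbonyl plane and lean toward O9. In the starting form C13-N11 of case B is 1.38 Å, at the top of the barrier 1.45 Å, in the final form 1.39 Å. The angle sum at N11 of case B moves from 360° through about 350° at the top of the barrier to 360°. The group joined through C13-C12 of case B turns as well. In the starting form C13-C12 of case B is 1.49 Å, at the top of the barrier 1.46 Å, in the final form 1.48 Å. At the top of the barrier the twist about N11-C14 (zero when flat) of case B comes to about 25°; it is about 0° in the starting form and about 30° in the final form. The energies place a climb of 9.3 kcal/mol to the saddle point for case B on this path. Each molecule has a single located transition state here, and more may exist. The step of case B ends 2.8 kcal/mol above its start, with a return barrier of case B of 6.5 kcal/mol. The molecules differ in more than the groups beside the axis. The thiophene ring and the isopropyl group remain the partners at the axis, and the ester, biphenyl, fluorine and imidazole groups lie out on the periphery of the drawings. Case B passes over a barrier 8.6 kcal/mol lower than that of case A.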